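Question: how high is the barrier of the step `COC(=O)[C:10]1=[C:5](OC(C)=O)[N:6](C)[C:2](=[O:4])[C:9]1=[O:8]>>COC(=O)[C:10](/[C:5](OC(C)=O)=[N:6]/C)=[C:9]=[O:8].[C-:2]#[O+:4]`, and which number does "the barrier" stand for?

The ring is five-membered. C2 carries O4 as a carbonyl group and is bonded to N6 and C9, while C9 carries O8 as a second carbonyl group. N6 bears a methyl group, C5 bears an acetate group, and C10 bears a methyl ester group; C5 and C10 are joined by the ring double bond. Two bonds break, N6-C2 and C2-C9, and C2 leaves with O4. N6-C5 rises to a double bond, C9-C10 rises to a double bond, C2-O4 rises to a triple bond, and C10-C5 drops to a single bond.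

The step drawn here, read from left to right, is a loss of carbon monoxide from a pyrrole-2,3-dione to an imidoylketene.

The forecaster reasoned that breaking both ring bonds to C2 at once would be costly and that the growing pi bonds would repay only part of that cost. It expected the adjacent carbonyl groups and the nitrogen lone pair to ease the departure. On the reaction energy the forecaster reasoned that the strong triple bond of carbon monoxide and the new pi bonds would offset the lost sigma bonds. It expected the ketene and imine to be less stable than the carbonyl groups they replace, and it judged that the step would end mildly uphill.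

Throughout, barriers are counted from the reactant at its lowest located minimum; unless something else is named they are given in electronic energy, in the gas phase, at ωB97M-V/def2-TZVP//B3LYP-D3(BJ)/def2-SVP. The saddle point stands at a 39.7 kcal/mol barrier in electronic energy above the reactant at its lowest located minimum at ωB97M-V/def2-TZVP//B3LYP-D3(BJ)/def2-SVP in the gas phase. The blind forecast of 35.0 kcal/mol for the barrier in electronic energy above the reactant at its lowest located minimum at ωB97M-V/def2-TZVP//B3LYP-D3(BJ)/def2-SVP in the gas phase was 4.7 kcal/mol too low.

The next question is the kind of energy. Zero-point energy included, the step has a 36.5 kcal/mol barrier in electronic energy with zero-point energy above the reactant at its lowest located minimum at ωB97M-V/def2-TZVP//B3LYP-D3(BJ)/def2-SVP in the gas phase. As an enthalpy, the climb comes out as a 37.2 kcal/mol barrier in enthalpy above the reactant at its lowest located minimum at ωB97M-V/def2-TZVP//B3LYP-D3(BJ)/def2-SVP in the gas phase. Free energy then gives a 35.2 kcal/mol barrier in free energy (harmonic, 1 atm) above the reactant at its lowest located minimum at ωB97M-V/def2-TZVP//B3LYP-D3(BJ)/def2-SVP in the gas phase.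

The treatment of low modes after Grimme gives each vibration an entropy between that of a harmonic oscillator and that of a free rotor, closer to the rotor the softer the vibration, while zero-point energy and enthalpy stay harmonic. With this treatment the step has a 35.7 kcal/mol barrier in free energy (low modes after Grimme, 1 atm) above the reactant at its lowest located minimum at ωB97M-V/def2-TZVP//B3LYP-D3(BJ)/def2-SVP in the gas phase. The molar standard state gives a 35.2 kcal/mol barrier in free energy (harmonic, 1 M) above the reactant at its lowest located minimum at ωB97M-V/def2-TZVP//B3LYP-D3(BJ)/def2-SVP in the gas phase, and with the low-mode treatment a 35.7 kcal/mol barrier in free energy (low modes after Grimme, 1 M) above the reactant at its lowest located minimum at ωB97M-V/def2-TZVP//B3LYP-D3(BJ)/def2-SVP in the gas phase.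

Turning to the level of theory, keeping the structures of the saddle point and of the minima on both sides as B3LYP-D3(BJ)/def2-SVP gave them, the barrier in electronic energy above the reactant at its lowest located minimum in the gas phase is 42.4 kcal/mol at B3LYP-D3(BJ)/def2-SVP, 39.5 kcal/mol at B3LYP-D3(BJ)/6-31G(d), 50.0 kcal/mol at PBE0-D3(BJ)/def2-SVP, 45.8 kcal/mol at PBE0-D3(BJ)/def2-TZVP and 39.7 kcal/mol at ωB97M-V/def2-TZVP. Measured from the level of the geometry, in electronic energy in the gas phase, the change from B3LYP-D3(BJ)/def2-SVP to B3LYP-D3(BJ)/6-31G(d)//B3LYP-D3(BJ)/def2-SVP lowers the barrier, counted from the reactant at its lowest located minimum, by 2.9 kcal/mol. On the same footing, in electronic energy in the gas phase, the change from B3LYP-D3(BJ)/def2-SVP to PBE0-D3(BJ)/def2-SVP//B3LYP-D3(BJ)/def2-SVP raises the barrier, counted from the reactant at its lowest located minimum, by 7.6 kcal/mol. Likewise, in electronic energy in the gas phase, the change from B3LYP-D3(BJ)/def2-SVP to PBE0-D3(BJ)/def2-TZVP//B3LYP-D3(BJ)/def2-SVP raises the barrier, counted from the reactant at its lowest located minimum, by 3.4 kcal/mol.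

The last question is where the step leads. The step has a 30.6 kcal/mol reaction energy in electronic energy between the minima at the two ends of the path at B3LYP-D3(BJ)/def2-SVP in the gas phase. It shows a 22.0 kcal/mol reaction energy in electronic energy between the minima at the two ends of the path at ωB97M-V/def2-TZVP//B3LYP-D3(BJ)/def2-SVP in the gas phase. It also carries a 25.0 kcal/mol reaction energy in electronic energy between the separate, relaxed molecules of the two sides at ωB97M-V/def2-TZVP//B3LYP-D3(BJ)/def2-SVP in the gas phase. The blind forecast of 7.0 kcal/mol for the reaction energy in electronic energy between the separate, relaxed molecules of the two sides at ωB97M-V/def2-TZVP//B3LYP-D3(BJ)/def2-SVP in the gas phase was 18.0 kcal/mol too low.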